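The step as drawn: `C[C@H:4]1[C:1](=[O:3])[CH2:5][CH:6]=[C:8]1Cc1ccccc1>>C/[CH:4]=[C:8](/Cc1ccccc1)[CH:6]=[CH2:5].[C-:1]#[O+:3]`. The forecaster pictured C1 as a carbonyl carbon held between two saturated ring carbons. Reading the drawing for myself: the ring has five atoms, namely C1, C4, C8, C6 and C5. C4 carries the methyl group and C8 the benzyl group, and the ring double bond joins C6 and C8. C5 is a methylene. C4-C1 and C5-C1 break, C4-C8 and C6-C5 each rise to a double bond, C8-C6 drops to a single bond, and carbon monoxide leaves. Both groups stay where they are on either side of the arrow, and the phenyl ring takes no part in the drawn change. As drawn, from left to right, this step is a cheletropic loss of carbon monoxide from a cyclic ketone to a diene.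

The forecaster reasoned that two strong carbon-carbon single bonds would have to loosen before the new conjugation and the carbon-oxygen triple bond could pay anything back. The forecaster thought the methyl group on C4 and the benzyl group on C8 would help somewhat, since both should stabilise the partly formed diene. The forecaster judged these two arguments enough to name a figure for the barrier. The forecaster expected the two breaking bonds to be unequal at the transition state. It reasoned that the methyl-bearing C4 would carry the developing alkene character more easily. C4-C1 should therefore be the more stretched bond, and C5-C1 should stay the shorter one next to its unsubstituted methylene. The forecaster judged the transition state central. It reasoned that the diene would be only partly formed and that the carbon-oxygen bond would not yet be a triple bond.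

Now the calculation, beginning with the two bonds to C1. For each one I want two numbers: where it starts and where it stands at the saddle point. Take C4-C1 alone. The optimised structures give C4-C1 at 1.54 Å at the reactant end of the path, and then C4-C1 at 2.09 Å at the transition state. The forecast of 2.25 Å for C4-C1 came out 0.16 Å too long. C5-C1 gets the same treatment. Here the calculation has C5-C1 at 1.53 Å at the reactant end of the path, and then C5-C1 at 2.22 Å at the transition state. The forecast of 2.05 Å for C5-C1 came out 0.17 Å too short. Side by side at the saddle point, C4-C1 at the transition state, 2.09 Å, is shorter than C5-C1, 2.22 Å.

Lengths are one measure, and bond orders and charges are the other, so the conventions go down here. Bond orders are Wiberg bond orders in the IAO basis and charges are IAO charges, at B3LYP-D3(BJ)/def2-SVP. The two bonds to C1 stand at a C4-C1 bond order of 0.41 at the transition state and a C5-C1 bond order of 0.35. C4-C1 has covered 57% of the way to its product bond order, and C5-C1 has covered 63% of the way to its product bond order. On average the two breaking bonds stand at 60% of their change in bond order. The pair comes with a synchronicity of 0.95 at the transition state. What about the rest of the ring? The carbons of the coming diene carry a C4-C8 bond order of 1.34 at the transition state, a C6-C5 bond order of 1.45 and a C8-C6 bond order of 1.40. The carbonyl group carries a C1-O3 bond order of 2.25. On C1 itself the calculation has a charge of 0.39 e on C1 at the reactant end of the path, and then a charge of 0.19 e on C1 at the transition state. The path runs in one stage. On the look of the transition state, the blind forecast that the transition state would be central does not hold: the saddle point is late.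

That leaves the energies. Barriers are counted from the minimum at the reactant end of the path; unless something else is named they are given in electronic energy, in the gas phase, at ωB97M-V/def2-TZVP//B3LYP-D3(BJ)/def2-SVP. Across the whole step the calculation arrives at a reaction energy in electronic energy between the minima at the two ends of the path at ωB97M-V/def2-TZVP//B3LYP-D3(BJ)/def2-SVP in the gas phase that comes to 26.1 kcal/mol. The climb to the saddle point comes to a barrier of 60.8 kcal/mol in electronic energy above the minimum at the reactant end of the path at ωB97M-V/def2-TZVP//B3LYP-D3(BJ)/def2-SVP in the gas phase. The blind forecast of 45.0 kcal/mol for the barrier in electronic energy above the minimum at the reactant end of the path at ωB97M-V/def2-TZVP//B3LYP-D3(BJ)/def2-SVP in the gas phase came out 15.8 kcal/mol too low.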